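Start with the reaction as drawn: `CC(C)(C)[C:1]([C:4]1=[C:9]([CH3:6])CCC1)=[O:3]>>CC(C)(C)/[C:1](=[C:4]1\CCC[C:9]1=[CH2:6])[OH:3]`. What sits at the reacting atoms? The reactant is a ketone. Its carbonyl carbon C1 carries O3 and a tert-butyl group, and its third bond runs to the ring carbon C4. C4 is joined by a double bond to C9, and both belong to a five-membered ring of carbons whose other three members are methylene groups. C9 carries the methyl carbon C6, and H6 is one of the three hydrogens on C6.

The step drawn here, read from left to right, is a [1,5] sigmatropic shift of hydrogen from a methyl group, cis to the carbonyl group, to the oxygen of an enone or enal, giving a dienol.

Which bonds change, then, and between which atoms? You can read the hydrogen's part straight off the two structures: H6-C6 breaks and H6-O3 forms, giving a hydroxyl group at O3. And the carbon skeleton? Along the chain from C6 to O3 the drawn bonds alternate. C6-C9 rises to a double bond, which makes C6 a methylene end on the ring. C9-C4 drops to a single bond. C4-C1 rises to a double bond, and C1 now bears the hydroxyl group and the tert-butyl group on a carbon outside the ring. C1-O3 drops to a single bond.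

Both barriers start from the reactant at its lowest located minimum; B3LYP-D3(BJ)/def2-SVP is the level of geometries, harmonic frequencies and energies alike; the gas is ideal, 1 atm, 298.15 K; in this class one molecule passes through the saddle point. The Gibbs free energy of activation is the electronic barrier plus the changes in zero-point energy and thermal enthalpy, plus the entropy term, which is minus the temperature times the change in entropy. This step's correction, -1.6 kcal/mol, is the barrier in free energy, 27.4 kcal/mol, less the electronic barrier, 29.0 kcal/mol. In the 225 steps counted for this class the median correction is -1.6 kcal/mol, four in five from -2.0 kcal/mol to -1.2 kcal/mol; this step's correction lies inside that range. With only the electronic barrier of a further step in hand: take off 1.6 kcal/mol, keep 0.4 kcal/mol as margin; at least four of five counted steps lay inside. For this step the median correction gives 27.4 kcal/mol, the computed barrier 27.4 kcal/mol: a gap of 0.0 kcal/mol, inside the margin.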